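Let us put both molecules on the board: `CO/[CH:4]=[CH:8]/[CH:9]=[CH2:5].O=C1NC(=O)[CH:7]=[CH:3]1>>CO[C@H:4]1[CH:8]=[CH:9][CH2:5][C@@H:3]2C(=O)NC(=O)[C@H:7]12`. We start with the groups. C4 carries the methoxy group at one end of the chain C4, C8, C9, C5, and C5 is a bare methylene end. C3 and C7 are the doubly bonded pair of the five-membered ring, and each is joined to a carbonyl carbon of that ring.

As drawn, from left to right, this step is a Diels-Alder reaction.

We see that C5-C3 and C4-C7 are the two bonds that form. C9-C8 rises to a double bond, while C5-C9, C8-C4 and C3-C7 each drop to a single bond.

From the structures one would expect the methoxy group on C4 to raise the energy of the diene's filled frontier orbital. The forecaster reasoned that the two carbonyl groups flanking C3-C7 would make that double bond electron-poor and highly reactive. That match should bring the barrier well below that of a plain diene with a plain alkene. The forecaster reasoned that turning pi bonds into sigma bonds should release much energy. It expected the fused framework and the lost conjugation of the methoxy oxygen to temper that gain somewhat.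

Now we need a common footing for the energies: what follows is electronic energy at ωB97M-V/def2-TZVP on geometries from B3LYP-D3(BJ)/def2-SVP in the gas phase, with each barrier counted from the separated molecules, wherever nothing else is named.

How high is the climb? The exo saddle point, where the reacting atoms form a ring of six, has a barrier of 14.3 kcal/mol in electronic energy above the separated molecules at ωB97M-V/def2-TZVP//B3LYP-D3(BJ)/def2-SVP in the gas phase. On that height, the blind forecast of 14.0 kcal/mol for the barrier in electronic energy above the separated molecules at ωB97M-V/def2-TZVP//B3LYP-D3(BJ)/def2-SVP in the gas phase was 0.3 kcal/mol too low, which counts as a hit.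

Let us change the kind of energy. Zero-point energy is the energy that every vibration keeps even at absolute zero. With that term included, we write a barrier of 15.7 kcal/mol in electronic energy with zero-point energy above the separated molecules at ωB97M-V/def2-TZVP//B3LYP-D3(BJ)/def2-SVP in the gas phase. Enthalpy comes next, with a barrier of 15.1 kcal/mol in enthalpy above the separated molecules at ωB97M-V/def2-TZVP//B3LYP-D3(BJ)/def2-SVP in the gas phase. Free energy brings us to a barrier of 28.4 kcal/mol in free energy (harmonic, 1 atm) above the separated molecules at ωB97M-V/def2-TZVP//B3LYP-D3(BJ)/def2-SVP in the gas phase. The low modes get their own treatment in a barrier of 28.9 kcal/mol in free energy (low modes after Grimme, 1 atm) above the separated molecules at ωB97M-V/def2-TZVP//B3LYP-D3(BJ)/def2-SVP in the gas phase. Changing the standard state leaves us with a barrier of 26.5 kcal/mol in free energy (harmonic, 1 M) above the separated molecules at ωB97M-V/def2-TZVP//B3LYP-D3(BJ)/def2-SVP in the gas phase. With both changes in place, we have a barrier of 27.0 kcal/mol in free energy (low modes after Grimme, 1 M) above the separated molecules at ωB97M-V/def2-TZVP//B3LYP-D3(BJ)/def2-SVP in the gas phase.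

Now we keep the geometries and change the method. Keeping the structures of the saddle point and of the minima on both sides as B3LYP-D3(BJ)/def2-SVP gave them, the barrier in electronic energy above the separated molecules in the gas phase is 6.0 kcal/mol at B3LYP-D3(BJ)/def2-SVP, 5.7 kcal/mol at B3LYP-D3(BJ)/6-31G(d), 13.7 kcal/mol at M06-2X/def2-TZVP, 10.3 kcal/mol at ωB97X-D/def2-SVP and 14.3 kcal/mol at ωB97M-V/def2-TZVP. Let us take these one at a time. In electronic energy in the gas phase, the change from B3LYP-D3(BJ)/def2-SVP to B3LYP-D3(BJ)/6-31G(d)//B3LYP-D3(BJ)/def2-SVP moves the barrier, counted from the separated molecules, by 0.3 kcal/mol: the two values count as about the same. In electronic energy in the gas phase, the change from B3LYP-D3(BJ)/def2-SVP to ωB97X-D/def2-SVP//B3LYP-D3(BJ)/def2-SVP raises the barrier, counted from the separated molecules, by 4.3 kcal/mol. In electronic energy in the gas phase, the change from B3LYP-D3(BJ)/def2-SVP to M06-2X/def2-TZVP//B3LYP-D3(BJ)/def2-SVP raises the barrier, counted from the separated molecules, by 7.7 kcal/mol.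

Where does the step lead? The path ends with a reaction energy of -42.1 kcal/mol in electronic energy between the minima at the two ends of the path at ωB97M-V/def2-TZVP//B3LYP-D3(BJ)/def2-SVP in the gas phase. The geometry's own method gives a reaction energy of -37.5 kcal/mol in electronic energy between the minima at the two ends of the path at B3LYP-D3(BJ)/def2-SVP in the gas phase. The two sides also show a reaction energy of -43.7 kcal/mol in electronic energy between the separate, relaxed molecules of the two sides at ωB97M-V/def2-TZVP//B3LYP-D3(BJ)/def2-SVP in the gas phase. The blind forecast of -36.0 kcal/mol for the reaction energy in electronic energy between the separate, relaxed molecules of the two sides at ωB97M-V/def2-TZVP//B3LYP-D3(BJ)/def2-SVP in the gas phase was 7.7 kcal/mol too high.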